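`C[CH:5]=[N+:3]=[N-:2].C/[CH:6]=[N:4]/c1ccc(F)cc1`

Start with the ring of five atoms in which the bonds change: C5, N3, N2, N4 and C6. Walk around it with me, and you will see that three of these atoms come from one molecule and two from the other. Here is the reaction as drawn: `C[CH:5]=[N+:3]=[N-:2].C/[CH:6]=[N:4]/c1ccc(F)cc1>>C[C@H:5]1[N:3]=[N:2][N:4](c2ccc(F)cc2)[C@H:6]1C`. The step drawn here, read from left to right, is a 1,3-dipolar cycloaddition of a diazo compound to an imine.

Take the diazo compound, `C[CH:5]=[N+:3]=[N-:2]`. C5 carries a methyl group and one hydrogen, and it is joined to N3, the central nitrogen, which bears the formal positive charge. N2 stands at the end of the chain with the formal negative charge. Now the imine, `C/[CH:6]=[N:4]/c1ccc(F)cc1`. C6 also carries a methyl group and one hydrogen, and it is doubly bonded to N4, which bears the para-fluorophenyl ring.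

Read across the arrow. Two bonds form: C5-C6 joins the two carbons, and N2-N4 joins the two nitrogen ends, so a ring closes. C5-N3 drops to a single bond, and so does C6-N4. The drawn product is a five-membered ring of three nitrogens and two carbons, with a double bond between the two nitrogens that came from the diazo compound.

We take the open matters in turn. Where does the transition state lie? The transition state comes at 27% of the stretch of the path in which the bonds change.

To read energies and bonds, you need the terms. The level is B3LYP-D3(BJ)/def2-SVP in the gas phase and the energies are given in electronic energy, unless something else is named; a barrier is counted from the complex of the two partners. Also, by bond order is meant the Wiberg bond order in the IAO basis.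

Look at C5-C6 and N2-N4 at that saddle point. 27% into the stretch of the path in which the bonds change, the electronic energy at B3LYP-D3(BJ)/def2-SVP in the gas phase stands at 18.6 kcal/mol above the complex of the two partners; C5-C6 is 2.04 Å long (bond order 0.47), N2-N4 is 2.36 Å long (0.23). The climb to this point comes out as a barrier of 18.6 kcal/mol in electronic energy above the complex of the two partners at B3LYP-D3(BJ)/def2-SVP in the gas phase. Beside it stands a barrier of 20.3 kcal/mol in electronic energy above the complex of the two partners at ωB97M-V/def2-TZVP//B3LYP-D3(BJ)/def2-SVP in the gas phase.

How far have the bond changes come at this saddle point? Judged by how far the bond changes have come at the transition state, 34% on average (under 40% early, over 60% late), the transition state is early; the per cent of the stretch says where it lies on the way, which is another measure. Which of the two new bonds has come further? At the transition state, N2-N4 is less advanced than C5-C6. And do the two new bonds change together or one after the other? Along the path C5-C6 changes before N2-N4. The path has a single stage.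

Stay with C5-C6 and N2-N4 at a second point of the path. 75% into the stretch of the path in which the bonds change, the electronic energy at B3LYP-D3(BJ)/def2-SVP in the gas phase stands at 6.9 kcal/mol below the complex of the two partners; C5-C6 is 1.54 Å long (bond order 0.98), N2-N4 is 1.47 Å long (0.97). At 75% of that stretch the path is not yet at its end: the energy there lies 14.3 kcal/mol above the minimum at the product end of the path. The calculation gives a reaction energy in electronic energy between the minima at the two ends of the path at B3LYP-D3(BJ)/def2-SVP in the gas phase that comes to -21.2 kcal/mol.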